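The bonds to make and break between the labelled atoms can be read from the drawing: `C/[C:1](O)=[C:6](\C)[CH:2]=[CH2:7]>>C[C:1]1(O)[CH2:7][CH:2]=[C:6]1C`. A carbon-carbon bond forms, a carbon-carbon single bond becomes a double bond and two carbon-carbon double bonds become single bonds: this pattern the step shares with the other members of its class, steps that start from one molecule, all from a public data set, all recomputed alike. In the steps of one class the same bonds change and the same ones share an atom; the members have at most 10 non-hydrogen atoms.

The starting molecule is an open-chain conjugated diene, and with a hydroxyl group on one of its double-bond carbons it is also an enol. Its four chain carbons run C1, C6, C2, C7. C1 carries the hydroxyl group and a methyl group, C6 carries a second methyl group, C2 carries one hydrogen, and C7 is a methylene end with two hydrogens. The new bond is C1-C7, between the two ends of the diene. C1-C6 and C2-C7 each drop to a single bond. C6-C2, the single bond in the middle of the diene, rises to a double bond. At the saddle point the reacting atoms form a ring of four atoms. The product is a cyclobutene: C1 is a ring carbon with four single bonds, holding the hydroxyl and methyl groups, C7 is a ring methylene, and C6 and C2 are the two alkene carbons of the ring, with the methyl group on C6 and a hydrogen on C2.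

The geometries come from B3LYP-D3(BJ)/def2-SVP; the barriers, electronic energies in the gas phase, count from the minimum at the reactant end of the path. The barrier of this step: 51.5 kcal/mol at M06-2X/def2-TZVP; 50.3 kcal/mol at ωB97M-V/def2-TZVP; the move, -1.2 kcal/mol. The class's own record, 388 steps computed alike: a median move of -1.5 kcal/mol, eight of ten from -1.9 kcal/mol to -1.1 kcal/mol: this step lies inside that span. Take the barrier at M06-2X/def2-TZVP of a next step computed alike and add the median of its class; the barrier at ωB97M-V/def2-TZVP should lie within 0.4 kcal/mol of that: in the class itself that held for eight of ten or more of the steps. With nothing added this step's barrier at M06-2X/def2-TZVP lies 1.2 kcal/mol from the one at ωB97M-V/def2-TZVP; the class's median brings it to 50.0 kcal/mol, which is 0.3 kcal/mol off: within the allowance. The 388 steps counted include this step.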